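Let us put the two open cations on the board, `[CH2:3]=[CH:5][CH+]/[CH:7]=[CH:4]/[c:1]1ccc(C(F)(F)F)cc1` and `[CH2:3]=[CH:5][CH+]/[CH:7]=[CH:4]/C(F)(F)F`, and read them before anything else. Each is a chain of five carbons with a formal positive charge. One end is the methylene carbon C3. The other end is C4, which bears a hydrogen and the group that varies. In one member that group is 4-(trifluoromethyl)phenyl, attached through its ring carbon C1; in the other it is trifluoromethyl, attached directly. The change sits right on an atom that gains a bond.

Now the reaction as drawn: C3-C4 forms, C3-C5 drops to a single bond, C7-C4 drops to a single bond, and the bond between C7 and the middle carbon of the chain rises to a double bond. The new ring in each drawn product has five members. The drawn product puts its formal charge on C5, and C4 now has four single bonds.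

What should a group on C4 do to this step? The forecaster reasoned that C4 would carry a share of the positive charge in the open cation and none in the product. It expected the aryl ring to stabilize the open cation by conjugation, and that conjugation would be lost along the path. The forecaster reasoned that this would raise the barrier of the aryl member. The forecaster argued that the trifluoromethyl group would destabilize the open cation by inductive pull. It reasoned that this pull would be relieved once the charge had left C4, and that the barrier would fall. It expected the trifluoromethyl member to have the lower barrier, and it guessed a figure for the gap.

The level is ωB97M-V/def2-TZVP//B3LYP-D3(BJ)/def2-SVP in the gas phase and the energies are given in electronic energy, unless something else is named; a barrier is counted from the reactant at its lowest located minimum. The blind forecast that the trifluoromethyl member would have the lower barrier holds: the barrier in electronic energy above the reactant at its lowest located minimum at ωB97M-V/def2-TZVP//B3LYP-D3(BJ)/def2-SVP in the gas phase for the trifluoromethyl member, 10.0 kcal/mol, is lower than that for the 4-(trifluoromethyl)phenyl member, 14.1 kcal/mol. On the size of the gap, the blind forecast of 6.0 kcal/mol for the gap by which the trifluoromethyl member would lie below the other, both barriers taken in electronic energy above the reactant at its lowest located minimum at ωB97M-V/def2-TZVP//B3LYP-D3(BJ)/def2-SVP in the gas phase, came out 1.9 kcal/mol too large, which counts as a hit.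

Going from the trifluoromethyl group to the 4-(trifluoromethyl)phenyl group on C4, the barrier in electronic energy above the reactant at its lowest located minimum at ωB97M-V/def2-TZVP//B3LYP-D3(BJ)/def2-SVP in the gas phase of the 4-(trifluoromethyl)phenyl member lies 4.1 kcal/mol above that of the trifluoromethyl member. The method behind the geometries has barriers of its own, and the barrier in electronic energy above the reactant at its lowest located minimum at B3LYP-D3(BJ)/def2-SVP in the gas phase for the 4-(trifluoromethyl)phenyl member, 19.9 kcal/mol, is higher than that for the trifluoromethyl member, 12.4 kcal/mol.

Now the transition states, one member beside the other. The group stands on C4. The bond to ask about is C3-C4, the one that forms. By bond order is meant the Wiberg bond order in the IAO basis, at B3LYP-D3(BJ)/def2-SVP. The share of its change in bond order that C3-C4 has made at the transition state of the trifluoromethyl member, 27%, is smaller than that at the transition state of the 4-(trifluoromethyl)phenyl member, 45%. Placing each saddle point on its path, the transition state of the trifluoromethyl member is early, and the transition state of the 4-(trifluoromethyl)phenyl member is central.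

And where does each step end, once the ring is closed and the formal charge stands on C5? The reaction energy in electronic energy between the separate, relaxed molecules of the two sides at ωB97M-V/def2-TZVP//B3LYP-D3(BJ)/def2-SVP in the gas phase for the trifluoromethyl member, -22.5 kcal/mol, is lower than that for the 4-(trifluoromethyl)phenyl member, -3.1 kcal/mol.

We come back to the one change on C4, with the two barriers on the left of the board and the forming bond on the right. Does the share that C3-C4 has made at the transition state go along with the barrier here?

In this pair the lower barrier in electronic energy above the reactant at its lowest located minimum at ωB97M-V/def2-TZVP//B3LYP-D3(BJ)/def2-SVP in the gas phase goes with the smaller share of its change in bond order that C3-C4 has made at the transition state.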